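On seeing `N[C:4](=O)[O:1][NH:6][OH:8]`, the forecaster pictured the carbamoyl carbon C4 sliding from one oxygen of the oxygen-nitrogen-oxygen chain to the other. The structures fix what has to happen. C4 is bonded to O1, O1 to N6, and N6 to O8, which carries a hydrogen. In the products, `N[C:4](=O)[OH:8]` and `[O:1]=[NH:6]`, C4 carries O8 with its hydrogen. C4-O8 forms, C4-O1 breaks, N6-O8 breaks, and N6-O1 rises to a double bond. The reacting atoms C4, O1, N6 and O8 close a ring of four atoms at the transition state.

The forecaster reasoned that a single bond between nitrogen and oxygen is weak, so that parting N6 from O8 should cost the molecule rather few kilocalories. It reasoned that the carbamoyl carbon is electrophilic and that the amino group next to the carbonyl would steady the charge building up as O1 departs. The carbon was therefore expected to take up the incoming O8 from a long distance, in the manner of an addition. The forecaster thought that the double bond growing between N6 and O1 would help the step along. Against these points, the forecaster argued that the four-membered array should give poor overlap and that C4 would give up part of its carbonyl conjugation on the way. The barrier was expected to be eased by the first group of arguments and kept up by the second. For the geometry, the forecaster expected a long forming carbon-oxygen contact and a stretched nitrogen-oxygen bond. The forecaster judged that making and breaking would each be about midway, and it concluded that the transition state would be central.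

The geometry comes before the energy. The forming bond ends with C4-O8 measuring 1.35 Å at the product end of the path, and the optimised saddle point has C4-O8 measuring 1.82 Å at the transition state. The forecast of 1.95 Å for C4-O8 came out 0.13 Å too long, which counts as a hit. The breaking nitrogen-oxygen bond starts with N6-O8 measuring 1.40 Å at the reactant end of the path, and the saddle point shows N6-O8 measuring 1.75 Å at the transition state. On this second distance, the forecast of 1.75 Å for N6-O8 came out exactly right, which counts as a hit. The remaining bond of the ring that breaks starts with C4-O1 measuring 1.38 Å at the reactant end of the path and stands at the saddle point with C4-O1 measuring 1.91 Å at the transition state.

How far has each bond come in terms of electrons? Here the bond orders are of Wiberg's kind, in the IAO basis and the charges are IAO charges, at B3LYP-D3(BJ)/def2-SVP. By this count, C4-O8 has covered 41% of the way to its product bond order at the transition state, and N6-O8 has covered 42% of the way to its product bond order. For the bond to the departing oxygen, C4-O1 has covered 66% of the way to its product bond order. On average the three forming and breaking bonds stand at 50% of their change in bond order. As to where the saddle point lies between the two ends, the blind forecast that the transition state would be central holds: the transition state is central.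

What remains is the height of the climb. For the energies, what follows is electronic energy at ωB97M-V/def2-TZVP on geometries from B3LYP-D3(BJ)/def2-SVP in the gas phase wherever nothing else is named, with each barrier counted from the minimum at the reactant end of the path. The two ends of the path are separated by a -0.6 kcal/mol reaction energy in electronic energy between the minima at the two ends of the path at ωB97M-V/def2-TZVP//B3LYP-D3(BJ)/def2-SVP in the gas phase. Passing through the ring of four atoms costs a barrier of 59.3 kcal/mol in electronic energy above the minimum at the reactant end of the path at ωB97M-V/def2-TZVP//B3LYP-D3(BJ)/def2-SVP in the gas phase. The blind forecast of 32.0 kcal/mol for the barrier in electronic energy above the minimum at the reactant end of the path at ωB97M-V/def2-TZVP//B3LYP-D3(BJ)/def2-SVP in the gas phase came out 27.3 kcal/mol too low.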